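Notes to self on the hydrogen loss from `C=CN=C(O)O`, with labels `C=[CH:7][N:5]=[C:9](O)[OH:3]`. Start with what the drawing shows. C7 is a vinylic carbon: it carries H7, is joined to a terminal methylene carbon by a double bond, and is singly bonded to N5. N5 is doubly bonded to C9, and C9 carries two hydroxyl groups. One of them is O3 with H3; the other takes no part. The products are `C=C=NC(=O)O` and `[H][H]`.

Reading reactant against product: C7-H7 breaks, O3-H3 breaks, and H3-H7 forms, which gives the hydrogen molecule. Along the backbone, C7-N5 rises to a double bond, C9-N5 drops to a single bond, and C9-O3 rises to a double bond. C7 then has a double bond on each side, and C9 ends up as the carbon of a carboxylic acid group on nitrogen. At the saddle point the reacting atoms H7, C7, N5, C9, O3 and H3 form a ring of six atoms.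

The saddle point and the minima on both sides were optimised at B3LYP-D3(BJ)/def2-SVP; every other level here is a single point on those structures. Open questions: how high is the barrier for this step, what does the reaction energy come to, and how far apart do the levels put these numbers?

Convention before any energy: barriers are counted from the minimum at the reactant end of the path; unless something else is named they are given in electronic energy, in the gas phase, at B3LYP-D3(BJ)/def2-SVP.

For the geometry's own level the calculation finds a barrier of 50.7 kcal/mol in electronic energy above the minimum at the reactant end of the path at B3LYP-D3(BJ)/def2-SVP in the gas phase. The matching energy balance is a 29.2 kcal/mol reaction energy in electronic energy between the minima at the two ends of the path at B3LYP-D3(BJ)/def2-SVP in the gas phase.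

Next, the same functional with the dispersion term left off, where the step has a barrier of 51.6 kcal/mol in electronic energy above the minimum at the reactant end of the path at B3LYP/def2-SVP//B3LYP-D3(BJ)/def2-SVP in the gas phase. On that term itself, at B3LYP-D3(BJ)/def2-SVP, in electronic energy, the D3(BJ) dispersion term moves the barrier, counted from the minimum at the reactant end of the path, by 0.9 kcal/mol, which counts as about the same. The energy balance here is a 28.6 kcal/mol reaction energy in electronic energy between the minima at the two ends of the path at B3LYP/def2-SVP//B3LYP-D3(BJ)/def2-SVP in the gas phase.

Now the two levels with the triple-zeta basis. One of them yields a barrier of 58.2 kcal/mol in electronic energy above the minimum at the reactant end of the path at M06-2X/def2-TZVP//B3LYP-D3(BJ)/def2-SVP in the gas phase. Against the geometry's own level, going from B3LYP-D3(BJ)/def2-SVP to M06-2X/def2-TZVP//B3LYP-D3(BJ)/def2-SVP, in electronic energy in the gas phase, raises the barrier, counted from the minimum at the reactant end of the path, by 7.5 kcal/mol. Alongside it stands a 30.3 kcal/mol reaction energy in electronic energy between the minima at the two ends of the path at M06-2X/def2-TZVP//B3LYP-D3(BJ)/def2-SVP in the gas phase.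

The remaining level comes out with a barrier of 56.8 kcal/mol in electronic energy above the minimum at the reactant end of the path at ωB97M-V/def2-TZVP//B3LYP-D3(BJ)/def2-SVP in the gas phase. Its energy balance is a 29.4 kcal/mol reaction energy in electronic energy between the minima at the two ends of the path at ωB97M-V/def2-TZVP//B3LYP-D3(BJ)/def2-SVP in the gas phase. As for the shift, going from B3LYP-D3(BJ)/def2-SVP to ωB97M-V/def2-TZVP//B3LYP-D3(BJ)/def2-SVP, in electronic energy in the gas phase, raises the barrier, counted from the minimum at the reactant end of the path, by 6.1 kcal/mol.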